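What could the forecaster see? The two drawn structures, the list of bonds that change, and the question. It saw none of the calculated values. I start from the same place.

I name the molecules. Partner A is `C[CH:3]([NH2:1])[OH:9]`, which bears N1, C3, H1 and O9, and partner B is `[H]/[N:8]=[N:2]\[H]`, which bears N2 and N8. The whole step is `C[CH:3]([OH:9])[NH2:1].[H]/[N:8]=[N:2]\[H]>>[H]/[N:1]=[CH:3]/C.[NH2:8][NH:2][OH:9]`.

I read the bonds off the drawing. H1-N8 forms. O9-N2 forms. N1-H1 breaks. C3-O9 breaks. The reacting atoms N1, H1, N8, N2, O9 and C3 close a ring of six atoms. A hydrogen crosses at one side of that ring and a hydroxyl oxygen at the other. The products are `[H]/N=C/C` and `NNO`.

Now the forecast. The forecaster reasoned that two strong bonds are given up and that a weak nitrogen-oxygen bond is among the returns. It expected the step to cost energy overall. The forecaster argued that a heavy atom would have to migrate between two sites with poor overlap in the ring. It therefore expected the barrier to be high. The forecaster reasoned that a step which costs energy should have a late transition state. It expected the hydrogen to have moved away from N1, with the bond stretched but still present. The forecaster held that the bond from oxygen to N2 would be the hardest to make, so it should still be long at the saddle point.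

I turn to the calculation and begin with geometry. The saddle point shows 1.25 Å for H1-N8 and 1.99 Å for O9-N2 and 1.34 Å for N1-H1 and 2.10 Å for C3-O9 at the transition state. For reference, the calculation gives N1-H1 measuring 1.02 Å at the reactant end of the path, and O9-N2 measuring 1.44 Å at the product end of the path. The saddle point has a single imaginary frequency of 1349i cm-1. On the motion in that mode, N1-H1 makes up 54% of the stretching of the four forming and breaking bonds in the imaginary mode, and H1-N8 makes up 45% of the stretching of the four forming and breaking bonds in the imaginary mode.

Next I ask how far the bonds have changed. One convention comes with that: by bond order is meant the Wiberg bond order in the IAO basis, by charge the IAO charge, at B3LYP-D3(BJ)/def2-SVP. On the average, the four forming and breaking bonds have made 57% of their change in bond order on average at the transition state. For the hydrogen, at the transition state, N1-H1 and H1-N8 are about equally far along.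

Now I need energies. The convention: the level is M06-2X/def2-TZVP//B3LYP-D3(BJ)/def2-SVP in the gas phase and the energies are given in electronic energy, unless something else is named; a barrier is counted from the complex of the two partners. The calculation gives a 66.9 kcal/mol barrier in electronic energy above the complex of the two partners at M06-2X/def2-TZVP//B3LYP-D3(BJ)/def2-SVP in the gas phase. It also gives a reaction energy of 26.8 kcal/mol in electronic energy between the minima at the two ends of the path at M06-2X/def2-TZVP//B3LYP-D3(BJ)/def2-SVP in the gas phase.

What does the climb consist of? In the calculation, the 73.4 kcal/mol of electronic energy to distort partner A, the 5.0 kcal/mol of electronic energy to distort partner B and the electronic interaction energy of -33.9 kcal/mol between them add up to the barrier of 44.5 kcal/mol in electronic energy above the separated molecules at B3LYP-D3(BJ)/def2-SVP in the gas phase.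

I go through the guesses one at a time. On the height: the blind forecast of 48.0 kcal/mol for the barrier in electronic energy above the complex of the two partners at M06-2X/def2-TZVP//B3LYP-D3(BJ)/def2-SVP in the gas phase came out 18.9 kcal/mol too low. On the look of the saddle point: the blind forecast that the transition state would be late does not hold: this is a central transition state. On the oxygen side of the ring: the blind forecast of 1.85 Å for O9-N2 at the transition state came out 0.14 Å too short, which counts as a hit. On the hydrogen side: the forecast of 1.30 Å for N1-H1 came out 0.04 Å too short, which counts as a hit.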